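`C[N+:7]([B-:5](F)(F)[CH2:3][C:1](c1ccccc1)=[CH2:6])=[CH2:9]>>C[N:7]([B:5](F)F)[CH2:9][CH2:6][C:1](c1ccccc1)=[CH2:3]`

`C[N+:7]([B-:5](F)(F)[CH2:3][C:1](c1ccc(C#N)cc1)=[CH2:6])=[CH2:9]>>C[N:7]([B:5](F)F)[CH2:9][CH2:6][C:1](c1ccc(C#N)cc1)=[CH2:3]`

As drawn, from left to right, either reaction is a transfer of the allyl group from boron to the imine carbon within the adduct of an allylborane with an imine, over a ring of six, giving an aminoborane.

The single change between the two structures is a cyano group: the phenyl member carries an unsubstituted phenyl ring on C1, and the 4-cyanophenyl member carries the same ring with a cyano group on the ring carbon para to the one bonded to C1. The rest of the two drawings is identical. In each reactant, B5 holds two fluorine atoms, the allyl carbon C3 and N7. N7 bears a methyl group and is doubly bonded to the methylene carbon C9; B5 has a formal negative charge and N7 a formal positive charge. The allyl unit runs from C3 through C1 to the terminal methylene carbon C6, with its double bond between C1 and C6. In both members, C6-C9 forms and C3-B5 breaks. C1-C3 rises to a double bond. C6-C1 drops to a single bond, and N7-C9 drops to a single bond. The aryl ring sits on C1, which is bonded directly to C3 and to C6 and keeps its three neighbours. The cyano group stands at the end of that ring remote from the allyl unit. In each product, an aminoborane, the neutral N7 carries the methyl group, B5 with its two fluorine atoms, and a chain running through C9 and C6 to C1, where the aryl ring of the member sits beside the new terminal methylene carbon C3.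

The numbers compared are electronic energies in the gas phase; both levels use one set of geometries, optimised at B3LYP-D3(BJ)/def2-SVP; for either member a barrier is the height above the reactant at its lowest located minimum; at 1.0 kcal/mol or less a gap counts as too close to call. The members are compared by their boat transition states, and the chair ones are left out.

The phenyl member comes to a barrier of 12.2 kcal/mol at B3LYP/def2-SVP, the 4-cyanophenyl member to one of 13.4 kcal/mol; between the two lies a gap of 1.2 kcal/mol, the phenyl member being the lower.

At B3LYP-D3(BJ)/def2-SVP, the phenyl member has a barrier of 12.0 kcal/mol and the 4-cyanophenyl member one of 13.0 kcal/mol; at 1.0 kcal/mol apart the two are too close to call.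

The phenyl member's barrier moves by -0.2 kcal/mol from B3LYP/def2-SVP to B3LYP-D3(BJ)/def2-SVP, the 4-cyanophenyl member's by -0.4 kcal/mol; taken as the 4-cyanophenyl member's barrier less the phenyl member's, the gap is +1.2 kcal/mol at B3LYP/def2-SVP and +1.0 kcal/mol at B3LYP-D3(BJ)/def2-SVP, a move of 0.2 kcal/mol.

With 101 pairs of 97 reactions of this class counted, 1.5 kcal/mol is the median size of a barrier's move and 0.3 kcal/mol that of a gap's; eight of ten gaps move by 1.1 kcal/mol or less; 73 of the pairs have a gap that is called at B3LYP/def2-SVP: at B3LYP-D3(BJ)/def2-SVP the order is kept in 64 of these, turned round in none and too close to call in 9; this pair is one of those counted.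

If a further pair of this class is in question, the gap at B3LYP-D3(BJ)/def2-SVP is estimated as the gap at B3LYP/def2-SVP, plus or minus 1.1 kcal/mol in eight cases of ten; the barriers themselves move at least twice as far: 1.5 kcal/mol in the median against 0.3 kcal/mol; how true either level is lies outside these numbers.

This pair's gap moves by 0.2 kcal/mol, within the allowance of 1.1 kcal/mol; the phenyl member has the lower barrier at B3LYP/def2-SVP; at B3LYP-D3(BJ)/def2-SVP the two are too close to call.

How often such an estimate holds was counted on some computed cases of the class; for further cases it may hold less often.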